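We start with the reactant side as drawn, an allyl vinyl ether: an allyl group hangs on an ether oxygen, the oxygen sits on a carbon-carbon double bond, and the far end of that double bond bears a difluoromethyl group. The whole change is `FC(F)/[CH:3]=[CH:6]/[O:9][CH2:8][CH:1]=[CH2:2]>>FC(F)[C@@H:3]([CH2:2][CH:1]=[CH2:8])[CH:6]=[O:9]`. The product is an aldehyde with the allyl group now on carbon. One bond forms, C3-C2, and one bond breaks, O9-C8.

In e, and in the order reactant end of the path, transition state, product end, the labelled atoms bear these IAO charges, at B3LYP-D3(BJ)/def2-SVP: C3 -0.29, -0.24, -0.18; C6 0.09, 0.16, 0.27; O9 -0.31, -0.42, -0.37; C8 -0.04, -0.12, -0.30; C1 -0.13, -0.17, -0.12; C2 -0.28, -0.20, -0.25.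

O9 is the ether oxygen of the reactant, bonded to the allylic methylene C8 on one side and to the vinyl carbon C6 on the other, and it ends as the aldehyde oxygen. In the calculation, the largest shift toward negative charge among the labelled atoms on the way to the transition state is O9's: 0.11 e.

Again reactant end, transition state, product end of the path: the Wiberg orders (IAO basis, at B3LYP-D3(BJ)/def2-SVP) of the bonds that change: C3-C2 0.00, 0.28, 1.00; O9-C8 0.93, 0.38, 0.00; C6-O9 1.11, 1.44, 1.94; C8-C1 1.02, 1.41, 1.97; C3-C6 1.79, 1.47, 0.96; C1-C2 1.97, 1.54, 1.03.

O9-C8 is the link between the ether oxygen and the allylic methylene group, and C3-C2 joins the vinyl carbon next to the difluoromethyl group with the terminal methylene carbon of the allyl group. The reacting atoms form a ring of six atoms at the transition state, a boat. For these two bonds we read that at the transition state O9-C8, which breaks, has gone through 59% of its change in bond order, the most among the bonds that form or break, and C3-C2, which forms, through 28%, the least.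

The synchronicity at the transition state is 0.64: it is counted only over the bonds that form or break (C3-C2 and O9-C8), not over those that only change their order, and 1 would mean that all of them have gone through the same share of their change in bond order.

Reactant end of the path, transition state, product end: in that order, the sum of the Wiberg orders of the changing bonds that end at one atom: O9 (O9-C8 and C6-O9): 2.04, 1.82, 1.94, the transition state's the lowest of the three.

For the climb from the allyl vinyl ether to this boat-shaped ring the computation returns a 37.8 kcal/mol barrier in electronic energy above the reactant at its lowest located minimum at ωB97M-V/def2-TZVP//B3LYP-D3(BJ)/def2-SVP in the gas phase.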